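In `C[Si](C)(C)C[N+:7]([CH-:8][C:6](C)=[CH2:4])=[CH2:2]>>C[Si](C)(C)C[N:7]1[CH:8]=[C:6](C)[CH2:4][CH2:2]1` one bond has to be made, C2-C4, and it joins the two ends of the reactant's chain of five atoms; no bond is drawn as breaking outright. The reactant is a neutral molecule with two formal charges: N7 carries the positive charge and C8, its neighbour, the negative one. N7 stands in a double bond to C2, a methylene end, and also bears a single bond to C8 and a trimethylsilylmethyl group. C8 carries one hydrogen and links N7 to C6. C6 bears a methyl group and stands in a double bond to C4, the other methylene end. In the same step in which C2-C4 forms, N7-C2 drops to a single bond, C6-C4 drops to a single bond and C8-C6 rises to a double bond. The product has lost both formal charges and contains a new five-membered ring of N7, C8, C6, C4 and C2, in which C2 and C4 are now methylene groups joined to each other.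

A card (the numbers of one class's reactions, counted together) of this reaction's class rests on 49 reactions that we have computed ourselves; each is, as drawn, a 1,5-electrocyclisation of a C-vinyl azomethine ylide; they all start from an N-methyl azomethine ylide with a CH2 end and a 1-substituted vinyl group on its other carbon, or an azomethine ylide with a CH2 end and a prop-1-en-2-yl group on its other carbon and a carbon group on nitrogen. Electronic energies throughout, at ωB97M-V/def2-TZVP//B3LYP-D3(BJ)/def2-SVP in the gas phase; barriers are measured from the minimum at the reactant end of the path. On the card the middle eight tenths of the barriers run from 7.5 kcal/mol to 10.5 kcal/mol, around a median of 8.8 kcal/mol. On its own members, one left out at a time, the card's estimate errs by 1.0 kcal/mol on the mean and stays within two kcal/mol for 88% of them. Estimated from the other members alone, this reaction's barrier is 8.8 kcal/mol. 10.6 kcal/mol is the barrier from this reaction's own calculation. The range of eight in ten of the card's barriers has this one at its upper edge, within 0.1 kcal/mol of that end. The estimate missed by 1.8 kcal/mol, too low; that is larger than the card's mean error of 1.0 kcal/mol. At the saddle point, for C2-C4 eight of ten of the card's reactions have 2.43 Å to 2.54 Å, the card estimates 2.50 Å, and the calculation gives 2.43 Å.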